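Two molecules meet in this reaction: `O[C:8](O)=[O:2]` and `C[C:7](C)=[NH:5]`. The product is `C[C:7]1(C)[O:2][C:8](O)(O)[NH:5]1`. Reading the drawings, N5-C8 forms and C7-O2 forms. C8-O2, drawn double in the reactant, drops to a single bond, and C7-N5, likewise drawn double, drops to a single bond. The product as drawn holds a ring of four atoms: C7, O2, C8 and N5. Which other reactions change the same bonds?

What makes these reactions one class: N5-C8 and C7-O2 form, and C8-O2 and C7-N5 change their bond order; two reactant molecules; the RGD1 data set, computed anew at B3LYP-D3(BJ)/def2-SVP. Nothing else is shared by rule. The numbers of the class are counted over the 34 reactions of this class from the RGD1 data set that we have computed anew, each with a path of our own that joins its two ends.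

How high do the barriers of such a collection lie? An energy needs its convention, and here the level is ωB97M-V/def2-TZVP//B3LYP-D3(BJ)/def2-SVP in the gas phase and the energies are given in electronic energy, unless something else is named; a barrier is counted from the complex of the two partners. Counted in that way, the collection has a median barrier of the class of 41.6 kcal/mol in electronic energy above the complex of the two partners. That median is the anchor; it is not this reaction's barrier. The spread around it is marked at one end by a 10th-percentile barrier of the class of 26.3 kcal/mol and at the other by a 90th-percentile barrier of the class of 57.0 kcal/mol.

What does the card say about the present case when this case is kept out of the count? Held against the calculation, the class card's estimate of 41.2 kcal/mol for the barrier in electronic energy above the complex of the two partners at ωB97M-V/def2-TZVP//B3LYP-D3(BJ)/def2-SVP in the gas phase, made without this reaction, came out 15.0 kcal/mol too low. This estimate is a statistic drawn from the other members; it is no calculation of the reaction itself.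

How far does the card miss when it is tested on its own members? The test yields a mean absolute error of 10.0 kcal/mol for the card's own estimate of the barrier in electronic energy (the median of the other members), each member left out in turn. As a count of close hits, for 18% of the members the left-out estimate lies within two kcal/mol of the calculated barrier.

What does the path of this reaction itself give? The saddle point stands at a barrier of 56.2 kcal/mol in electronic energy above the complex of the two partners at ωB97M-V/def2-TZVP//B3LYP-D3(BJ)/def2-SVP in the gas phase. The two ends of the path are separated by a reaction energy of 22.9 kcal/mol in electronic energy between the minima at the two ends of the path at ωB97M-V/def2-TZVP//B3LYP-D3(BJ)/def2-SVP in the gas phase. As for where on the path the saddle point lies, the transition state is central.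

The lengths remain. The reacting atoms form a ring of four atoms at the transition state, and two of its edges are the new bonds. Where do the transition states of the collection place them? For one bond the card has a median C7-O2 length of 1.83 Å at the transition states of the class, and for the other it has a 90th-percentile N5-C8 length of 2.22 Å.

What does the card say for the two bonds of this case? For the nitrogen-carbon bond, the class card's estimate of 1.98 Å for N5-C8 at the transition state, made without this reaction, came out 0.37 Å too long. For the carbon-oxygen bond, the class card's estimate of 1.82 Å for C7-O2 at the transition state, made without this reaction, came out 0.28 Å too short. The optimised saddle point itself has lengths of 1.61 Å for N5-C8 and 2.10 Å for C7-O2 at the transition state.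

Which of the two new bonds has come further there? To speak of progress a measure is needed: by bond order is meant the Wiberg bond order in the IAO basis, at B3LYP-D3(BJ)/def2-SVP. By that measure, at the transition state, C7-O2 is less advanced than N5-C8.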